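`c1cc(C)ccc1S([N:4]1[C@@H]2[C@@H](C(=O)CCCC2)C[C@H:5]1[C:7]([N:3]1[CH2:2]COC[CH2:6]1)=[O:1])(=O)=O`

What stays the same on both sides of the step is the whole bonding pattern: the toluenesulfonyl group on N4, the pyrrolidine ring fused to a cycloheptanone ring, the ring ketone, and the morpholine ring on N3.

`c1cc(C)ccc1S([N:4]1[C@@H]2[C@@H](C(=O)CCCC2)C[C@H:5]1[C:7]([N:3]1[CH2:2]COC[CH2:6]1)=[O:1])(=O)=O`

The step is a turn around the carbon-nitrogen bond of a tertiary amide. The carbonyl carbon C7 carries O1, N3 and C5, and C5 belongs to the pyrrolidine ring, bonded to the sulfonyl-bearing N4. The source of energies and structures is a neural network potential named OrbMol v2. N3 holds C7 along with the morpholine carbons C2 and C6, and these lead through the rest of the ring to its oxygen. A turn about C7-N3 carries the whole morpholine ring around, while C5 and its ring system wait on the other side of the carbonyl carbon.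

The drawing leaves plenty open. Which morpholine carbon faces O1 at each end? Where do C2 and C6 go on the way through? How far does C7-N3 stretch, and does N3 stay level with its neighbours or fold? Does the carbonyl bond respond? Does the C5 side hold still? And what does the whole trip cost?

Now the geometry, starting from the morpholine carbons. Before the turn C2 stands on the side of O1, and after the turn C6 does. The dihedral angle O1-C7-N3-C2 reads 47° at the transition state, against about -10° before the turn and about 165° after the turn. At the transition state the dihedral angle O1-C7-N3-C6 comes to -74°; it is about -170° before the turn and about 5° after the turn. At the saddle point C2 and C6 straddle the carbonyl plane and lean toward O1. Then the bonds around the carbonyl carbon and the nitrogen. C7-N3 is 1.44 Å in the transition state, against 1.36 Å before the turn and 1.36 Å after the turn. The angle sum at N3 goes from 358° before the turn to about 330° at the saddle point and to 358° after the turn. C7-O1 measures 1.20 Å at the transition state, against 1.21 Å before the turn and 1.22 Å after the turn. Over on the pyrrolidine side, the ring bearing N4 and C5 joins in. A turn about C5-C7 comes with the motion. The dihedral angle N4-C5-C7-O1 moves from about -10° through -7° at the saddle point to about -60°.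

Now the energies. OrbMol v2 was fitted to ωB97M-V/def2-TZVPD. All the figures below come from that same calculation. Barriers count from the starting form, as gas-phase electronic energy. The path climbs to a saddle point 12.6 kcal/mol above the start. The path started from one initial conformer. The end form sits in its own well. The end lies 2.3 kcal/mol above the start. From there the molecule faces a return barrier of 10.3 kcal/mol. My last note is on the scope of the search. Just one of the two paths over the top was calculated.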